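`CC/[CH:4]=[N:3]\O.C[CH:5]=O`

I look first at what sits on the reacting atoms. C4 bears an ethyl group and one hydrogen, and it is double-bonded to N3. N3 bears a hydroxyl group. C5 is the aldehyde carbon, with a methyl group, the carbonyl oxygen and H5. The reaction as drawn is `CC/[CH:4]=[N:3]\O.C[CH:5]=O>>CC[CH2:4][N:3](O)[C:5](C)=O`.

I read off the changes. C4-H5 forms. N3-C5 forms. C5-H5 breaks. C4-N3 drops to a single bond. The reacting atoms C4, N3, C5 and H5 make a ring of four atoms at the transition state.

The forecaster reasoned that N3 would be a reasonable nucleophile and C5 a good electrophile. It reasoned that H5 would be only weakly hydridic. N3-C5 should form to a large extent at the start. Negative charge would then build up on the carbonyl oxygen. The forecaster inferred that only this charge would let H5 shift from C5 to C4. The path should then run in two stages. The transition state would sit late on the path at the hydrogen shift. C5-H5 should change before C4-H5 in that shift. The forecaster judged that the ring of four atoms and the lack of acid or base help would govern the height of the barrier.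

Now I walk the path from the reactant end. I commit to one convention. Energies are given in electronic energy at B3LYP-D3(BJ)/def2-SVP in the gas phase, unless something else is named, and a barrier is counted from the complex of the two partners. By bond order is meant the Wiberg bond order in the IAO basis.

I fix the bonds to watch: C4-H5, N3-C5 and C5-H5. 2% into the stretch of the path in which the bonds change, the electronic energy at B3LYP-D3(BJ)/def2-SVP in the gas phase stands at 24.5 kcal/mol above the complex of the two partners; C4-H5 is 2.10 Å long (bond order 0.01), N3-C5 is 2.13 Å long (0.15), C5-H5 is 1.13 Å long (0.87).

Where does the transition state lie? The transition state comes at 31% of the stretch of the path in which the bonds change. The blind forecast that the transition state would be late does not hold: judged by how far the bond changes have come, the transition state is early.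

How high is it? This saddle point carries a barrier in electronic energy above the complex of the two partners at B3LYP-D3(BJ)/def2-SVP in the gas phase that comes to 53.2 kcal/mol. Beside it stands a barrier in electronic energy above the complex of the two partners at ωB97M-V/def2-TZVP//B3LYP-D3(BJ)/def2-SVP in the gas phase that comes to 53.8 kcal/mol. The blind forecast of 36.0 kcal/mol for the barrier in electronic energy above the complex of the two partners at B3LYP-D3(BJ)/def2-SVP in the gas phase lies 17.2 kcal/mol under the calculated value.

Do the bonds change together or one after the other? Along the path N3-C5 and C4-H5 change together. On the shape of the path, the blind forecast that the path would run in two stages does not hold: the path runs in one stage.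

I turn to C5-H5 next. C5-H5 is half changed at 34% of the stretch of the path in which the bonds change. For H5 and its two bonds, the blind forecast that C5-H5 would change before C4-H5 along the path stays open: the calculation does not settle it.

I check the same three bonds once more. 76% into the stretch of the path in which the bonds change, the electronic energy at B3LYP-D3(BJ)/def2-SVP in the gas phase stands at 5.0 kcal/mol below the complex of the two partners; C4-H5 is 1.11 Å long (bond order 0.94), N3-C5 is 1.42 Å long (1.01), C5-H5 is 2.14 Å long (0.01).

At 76% of that stretch the path is not yet at its end: the energy there lies 21.3 kcal/mol above the minimum at the product end of the path. The calculation gives a reaction energy of -26.3 kcal/mol in electronic energy between the minima at the two ends of the path at B3LYP-D3(BJ)/def2-SVP in the gas phase.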